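`CC(C)[C:10]1=[C:1](Cl)[C:3](=[O:5])[C:4](=[O:2])[O:6]1>>CC(C)[C:10]([C:1](Cl)=[C:3]=[O:5])=[O:6].[C-:4]#[O+:2]`

`CC(C)O[C:10]1=[C:1](Cl)[C:3](=[O:5])[C:4](=[O:2])[O:6]1>>CC(C)O[C:10]([C:1](Cl)=[C:3]=[O:5])=[O:6].[C-:4]#[O+:2]`

The two reactions drawn here belong to one class: read from left to right, each is a loss of carbon monoxide from a furan-2,3-dione to an alpha-oxoketene.

The single change between the two structures is the group on C10: the isopropyl member carries an isopropyl group there, bonded through carbon, and the isopropoxy member carries an isopropoxy group, bonded through its oxygen. The rest of the drawing is identical, and what comes next goes for both reactions. Each reactant is a five-membered ring. Going round it: C10, C1, C3, C4, O6. C10 and C1 share the ring double bond, C1 carries the chlorine, C3 and C4 are carbonyl carbons bearing O5 and O2, and O6 is the ring oxygen. Two bonds break, O6-C4 and C4-C3, which opens the ring and takes C4 away with O2 as carbon monoxide. O6-C10 rises to a double bond, C1-C10 drops to a single bond, C3-C1 rises to a double bond, and C4-O2 rises to a triple bond. The changed group stands on C10, at neither end of a breaking bond and next to O6, which loses its bond to C4; the bond from the group to C10 stays as drawn. The open-chain product has the ketene unit C1, C3, O5, with the chlorine on C1. C10 is a ketone carbonyl in the isopropyl member's product and an ester carbonyl in the isopropoxy member's.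

The level B3LYP-D3(BJ)/def2-SVP and the gas phase hold for every barrier here; gaps of 1.0 kcal/mol or less are left uncalled; no structure is optimised anew for the other kind of energy: geometries and harmonic frequencies are those of B3LYP-D3(BJ)/def2-SVP; the zero of both barriers is the reactant at its lowest located minimum; a zero-point-corrected energy holds the electronic energy and the zero-point energy of the harmonic vibrations.

In electronic energy one finds a barrier of 30.7 kcal/mol for the isopropyl member and of 21.1 kcal/mol for the isopropoxy member, a gap of 9.6 kcal/mol with the isopropoxy member as the lower.

The barriers in the zero-point-corrected energy are 27.9 kcal/mol for the isopropyl member and 18.4 kcal/mol for the isopropoxy member, a gap of 9.5 kcal/mol with the isopropoxy member as the lower.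

Between electronic energy and the zero-point-corrected energy the two barriers move by -2.8 kcal/mol (the isopropyl member) and -2.7 kcal/mol (the isopropoxy member); with its sign, as the isopropoxy member's barrier less the isopropyl member's, the gap reads -9.6 kcal/mol and then -9.5 kcal/mol: a move of 0.1 kcal/mol.

Across 345 counted pairs of 238 reactions in this class, by size, the median move is 2.8 kcal/mol for a barrier and 0.1 kcal/mol for a gap, and eight gaps of ten move by 0.2 kcal/mol or less; of the 196 pairs whose gap is called in electronic energy, the order is kept in the zero-point-corrected energy by 191, turned round by none and too close to call for 5; this pair is among those counted.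

With a further pair of the class in view, carry the gap over from electronic energy to the zero-point-corrected energy unchanged and allow 0.2 kcal/mol, which covers eight cases of ten; a single barrier is another matter: its median move, 2.8 kcal/mol, is at least twice the gap's, 0.1 kcal/mol; the 0.2 kcal/mol comes from the spread of the gaps' moves and holds nothing of the error of the harmonic treatment.

The gap of this pair moves by 0.1 kcal/mol, which lies within the 0.2 kcal/mol of eight in ten; the pair's order holds: the isopropoxy member has the lower barrier in electronic energy and in the zero-point-corrected energy.

How often such an estimate holds was counted on some computed cases of the class; for further cases it may hold less often.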